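`CC(=O)[C:3]#[N+:1][O-:2].C[C:7]#[C:8]C(F)F`

C3-C8 and O2-C7: those are the two bonds you have to make in `CC(=O)[C:3]#[N+:1][O-:2].C[C:7]#[C:8]C(F)F>>CC(=O)[c:3]1[n:1][o:2][c:7](C)[c:8]1C(F)F`. No bond is drawn as breaking. As drawn, from left to right, this step is a 1,3-dipolar cycloaddition of a nitrile oxide to an alkyne. Now read the partners. In the nitrile oxide, C3 carries the acetyl group and a triple bond to N1, and N1 carries O2. In the alkyne, C7 carries the methyl group, C8 carries the difluoromethyl group, and a triple bond joins the two. Follow the labels round and you get a ring of five atoms in the product: C3, N1, O2, C7 and C8. The methyl group ends up on the carbon bound to O2.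

So what do you need to ask? How high is the saddle point on the way to this ring? And if a colleague quotes you another height for that same saddle point, what has your colleague changed?

Before any energy, one convention: energies are given in electronic energy at ωB97M-V/def2-TZVP//B3LYP-D3(BJ)/def2-SVP in the gas phase, unless something else is named, and a barrier is counted from the complex of the two partners. How high, then? The calculation finds a 17.6 kcal/mol barrier in electronic energy above the complex of the two partners at ωB97M-V/def2-TZVP//B3LYP-D3(BJ)/def2-SVP in the gas phase for this step.

Now hold the structures still. What happens when you take those same geometries and change only the method for the energy? On the geometries optimised at B3LYP-D3(BJ)/def2-SVP, the saddle point's and those of the minima on both sides, the barrier in electronic energy above the complex of the two partners in the gas phase comes to 15.9 kcal/mol at B3LYP-D3(BJ)/def2-SVP, 15.7 kcal/mol at B3LYP/6-31G(d), 18.7 kcal/mol at ωB97X-D/def2-SVP, 19.0 kcal/mol at ωB97X-D/def2-TZVP and 17.6 kcal/mol at ωB97M-V/def2-TZVP. Set each against the level that produced the geometries. In electronic energy in the gas phase, the change from B3LYP-D3(BJ)/def2-SVP to B3LYP/6-31G(d)//B3LYP-D3(BJ)/def2-SVP moves the barrier, counted from the complex of the two partners, by 0.2 kcal/mol, which counts as about the same. What about the next comparison? In electronic energy in the gas phase, the change from B3LYP-D3(BJ)/def2-SVP to ωB97X-D/def2-SVP//B3LYP-D3(BJ)/def2-SVP raises the barrier, counted from the complex of the two partners, by 2.8 kcal/mol. And one more? In electronic energy in the gas phase, the change from B3LYP-D3(BJ)/def2-SVP to ωB97X-D/def2-TZVP//B3LYP-D3(BJ)/def2-SVP raises the barrier, counted from the complex of the two partners, by 3.1 kcal/mol.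

You can also change the surroundings. Two solvents, each in two continuum models, are available for this saddle point. Begin with one solvent. Going from the gas phase to a conductor-like polarizable continuum model of acetonitrile at B3LYP-D3(BJ)/def2-SVP, in electronic energy, moves the barrier, counted from the complex of the two partners, by 0.3 kcal/mol, which counts as about the same. Now swap the model: going from the gas phase to the SMD (solvation model based on density) continuum model of acetonitrile at B3LYP-D3(BJ)/def2-SVP, in electronic energy, moves the barrier, counted from the complex of the two partners, by 0.1 kcal/mol, which counts as about the same. What about the other solvent? Going from the gas phase to a conductor-like polarizable continuum model of toluene at B3LYP-D3(BJ)/def2-SVP, in electronic energy, moves the barrier, counted from the complex of the two partners, by 0.2 kcal/mol, which counts as about the same. And its second model? Going from the gas phase to the SMD (solvation model based on density) continuum model of toluene at B3LYP-D3(BJ)/def2-SVP, in electronic energy, moves the barrier, counted from the complex of the two partners, by 0.4 kcal/mol, which counts as about the same.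

Where does the step lead? It has a reaction energy of -78.2 kcal/mol in electronic energy between the minima at the two ends of the path at B3LYP-D3(BJ)/def2-SVP in the gas phase. It also has a reaction energy of -84.6 kcal/mol in electronic energy between the minima at the two ends of the path at ωB97M-V/def2-TZVP//B3LYP-D3(BJ)/def2-SVP in the gas phase.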